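`C[Si](C)(C)C[N+:8]([BH-:3](C)C)=[CH2:9]`

As drawn, the nitrogen N8 carries three groups: a trimethylsilylmethyl group, the methylene end C9, joined to it by a double bond, and the boron B3. N8 bears a formal positive charge and its neighbour B3 a formal negative charge. B3 holds two methyl groups and one hydrogen, H3, and C9 holds two hydrogens of its own. The silicon atom stands one carbon away from N8, and none of its bonds changes in the drawing.

The labelled reaction is `C[Si](C)(C)C[N+:8]([BH-:3](C)C)=[CH2:9]>>C[Si](C)(C)C[N:8]([B:3](C)C)[CH3:9]`.

The step drawn here, read from left to right, is a hydride shift from boron to carbon in the Lewis adduct of a borane and an imine. The step starts from the Lewis adduct of the borane and the imine, and the B-N bond stays; this calculation treats that adduct alone, in the gas phase.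

Comparing the two sides gives the bonds that must change. H3 is bonded to B3 on the left and to C9 on the right, so the B3-H3 bond breaks and the new bond H3-C9 forms. The C9-N8 bond drops to a single bond. B3 and N8 are joined by a single bond on both sides as drawn. Counted by neighbours, C9 goes from three to four and B3 from four to three. Both formal charges are gone on the right, where N8 and B3 are drawn neutral. B3 and C9 are both bonded to N8, so H3 moves between two atoms that share a neighbour. The drawing gives no energy. What it leaves open is the place of the transition state on the path, the height of the barrier, and the energy between the two ends.

Along the path the bonds change in one stage. Energies and bond orders now enter the account. What follows is electronic energy at B3LYP-D3(BJ)/def2-SVP in the gas phase wherever nothing else is named, with each barrier counted from the minimum at the reactant end of the path. Charges are IAO charges and bond orders are Wiberg bond orders in the IAO basis.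

Where does the transition state lie? The transition state lies at 24% of the stretch of the path in which the bonds change.

How high does it stand? In the calculation the climb comes out as a barrier of 27.4 kcal/mol in electronic energy above the minimum at the reactant end of the path at B3LYP-D3(BJ)/def2-SVP in the gas phase. Beside it stands a barrier of 26.3 kcal/mol in electronic energy above the minimum at the reactant end of the path at ωB97M-V/def2-TZVP//B3LYP-D3(BJ)/def2-SVP in the gas phase.

How far have the bond changes come at the transition state? Judged by how far the bond changes have come at the transition state, 16% on average (under 40% early, over 60% late), the transition state is early; the per cent of the stretch says where it lies on the way, which is another measure.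

The atoms to look at are H3 and its two neighbours B3 and C9: 24% into the stretch of the path in which the bonds change, the electronic energy at B3LYP-D3(BJ)/def2-SVP in the gas phase stands at 27.4 kcal/mol above the minimum at the reactant end of the path; H3-C9 is 1.89 Å long (bond order 0.11), B3-H3 is 1.27 Å long (0.75).

The next look goes to the bonds B3-H3 and H3-C9: 74% into that stretch the energy stands at 6.6 kcal/mol; H3-C9 is 1.16 Å long (bond order 0.76), B3-H3 is 1.68 Å long (0.14).

The point at 74% of that stretch is not the path's end: its energy stands 40.6 kcal/mol above the minimum at the product end of the path. The step has a reaction energy of -34.0 kcal/mol in electronic energy between the minima at the two ends of the path at B3LYP-D3(BJ)/def2-SVP in the gas phase.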